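The forecaster saw the two structures, the bonds that change and the question. It saw no number of the calculation. I start from the same place and read the drawing.

The step as drawn is `COC[CH2:7][OH:9].C/[N:4]=[CH:2]/c1ccncc1>>COC[CH:7]=[O:9].C[NH:4][CH2:2]c1ccncc1`.

As drawn, from left to right, this step is an uncatalysed transfer of two hydrogens from an alcohol to an imine.

Partner A is `COC[CH2:7][OH:9]`, which bears H7, C7, H9 and O9, and partner B is `C/[N:4]=[CH:2]/c1ccncc1`, which bears C2 and N4.

I read partner A. C7 carries H7 and O9, and O9 carries H9. A methoxymethyl group sits on C7. I read partner B. C2 is double-bonded to N4. A pyridyl ring sits on C2 and a methyl group sits on N4. Now the bookkeeping. Two bonds form: H7-C2 and H9-N4. Two bonds break: H7-C7 and O9-H9. C7-O9 rises to a double bond. C2-N4 drops to a single bond. So H7 travels from C7 to C2, and H9 travels from O9 to N4. I commit to that and go on.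

Now I follow the forecaster's reasoning. It reasoned that the methoxymethyl group would make C7 a somewhat poorer hydride donor. It reasoned that the pyridyl ring would help C2 accept the hydride. The forecaster judged that these two effects would roughly cancel. It concluded that the two sides of the reaction should lie close in energy. The forecaster argued that a hydrogen moving between two carbons would be costly. It argued that two molecules drawn into a tight arrangement would cost entropy as well. Both costs should count in a barrier taken from the separated partners. The forecaster reasoned that a near balance of the two sides should place H7 roughly midway between C7 and C2. Both bonds would be stretched, with H7-C2 expected to be marginally longer than H7-C7. The forecaster concluded that the transition state would be central.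

I turn to the calculation and take one question at a time. What follows is free energy (low modes after Grimme, 1 M) at PBE0-D3(BJ)/def2-TZVP on geometries from B3LYP-D3(BJ)/def2-SVP in the gas phase, with each barrier counted from the separated molecules, wherever nothing else is named.

Which pairing of frontier orbitals stands closer? Here the gap from the HOMO of partner B to the LUMO of partner A at B3LYP-D3(BJ)/def2-SVP, 8.3 eV, is larger than the gap from the HOMO of partner A to the LUMO of partner B at B3LYP-D3(BJ)/def2-SVP, 5.3 eV.

How do the two ends of the step compare? The calculation gives a reaction energy of 1.8 kcal/mol between the separate, relaxed molecules of the two sides, in free energy (low modes after Grimme, 1 M) at PBE0-D3(BJ)/def2-TZVP//B3LYP-D3(BJ)/def2-SVP in the gas phase.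

The saddle point between them has a single imaginary frequency of 914i cm-1. Along the path the bonds change in one stage.

How high is the climb? The barrier in free energy (low modes after Grimme, 1 M) above the separated molecules in the gas phase, always with the saddle point and the minima on both sides as optimised at B3LYP-D3(BJ)/def2-SVP, comes to 28.8 kcal/mol at B3LYP-D3(BJ)/def2-SVP, 39.5 kcal/mol at ωB97M-V/def2-TZVP, 36.7 kcal/mol at ωB97X-D/6-311+G(d,p), 37.4 kcal/mol at ωB97X-D/def2-TZVP and 32.6 kcal/mol at PBE0-D3(BJ)/def2-TZVP. The blind forecast of 45.0 kcal/mol for the barrier in free energy (low modes after Grimme, 1 M) above the separated molecules at PBE0-D3(BJ)/def2-TZVP//B3LYP-D3(BJ)/def2-SVP in the gas phase came out 12.4 kcal/mol too high.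

Now H7. On the C7 side I read an H7-C7 distance of 1.11 Å at the reactant end of the path and an H7-C7 distance of 1.27 Å at the transition state. The forecast of 1.34 Å for H7-C7 came out 0.07 Å too long, which counts as a hit.

On the C2 side I read an H7-C2 distance of 1.11 Å at the product end of the path and an H7-C2 distance of 1.54 Å at the transition state. The forecast of 1.38 Å for H7-C2 came out 0.16 Å too short.

Now H9. On the O9 side I find an O9-H9 distance of 0.98 Å at the reactant end of the path and an O9-H9 distance of 1.42 Å at the transition state. On the N4 side I find an H9-N4 distance of 1.02 Å at the product end of the path and an H9-N4 distance of 1.12 Å at the transition state.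

Does charge pass between the partners? By bond order is meant the Wiberg bond order in the IAO basis, by charge the IAO charge, at B3LYP-D3(BJ)/def2-SVP. The two molecules carry a net charge of -0.01 e on partner A at the transition state and a net charge of 0.01 e on partner B at the transition state. For the carbon that gives up H7, I set -0.02 e on C7 at the reactant end of the path beside 0.08 e on C7 at the transition state. For the hydrogen itself, I set 0.10 e on H7 at the reactant end of the path beside 0.08 e on H7 at the transition state.

How far has each bond come? For H7, H7-C7 has made 38% of its change in bond order, and H7-C2 has made 34% of its change in bond order. For H9, O9-H9 has made 71% of its change in bond order, and H9-N4 has made 70% of its change in bond order. The two bonds between heavy atoms show C7-O9 with a bond order of 1.31 and C2-N4 with a bond order of 1.37. The step has a synchronicity of 0.79 at the transition state. On average the four forming and breaking bonds stand at 53% of their change in bond order at the transition state. The blind forecast that the transition state would be central holds: the transition state is central.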